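`[C-:9]#[O+:4].CN[C:1](=O)[N:5](C)C`

As drawn, C1 is the carbonyl carbon of the urea, and it carries its oxygen, a methylamino group and N5, a nitrogen with two methyl groups; C9 and O4 are the two atoms of carbon monoxide. The step as drawn: `[C-:9]#[O+:4].CN[C:1](=O)[N:5](C)C>>CN[C:1](=O)[C:9](=[O:4])[N:5](C)C`. A class here gathers steps in which the same bonds change; in this step a carbon-carbon bond forms, a carbon-nitrogen bond forms, a carbon-nitrogen bond breaks and a carbon-oxygen triple bond becomes a double bond; its fellow members are steps that start from two molecules, from a public data set, recomputed here. The sorting looks at the changing bonds and at which of them share an atom, at nothing beyond in the molecules; the members hold up to 10 non-hydrogen atoms.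

Carbon monoxide, `[C-:9]#[O+:4]`, has a triple bond between C9 and O4, with a formal negative charge on C9 and a formal positive charge on O4. The urea, `CN[C:1](=O)[N:5](C)C`, has two nitrogens on its carbonyl group: N5 has no hydrogen, and the methylamino nitrogen has one. The N5-C1 bond breaks and C9 enters between those two atoms: C1-C9 forms and N5-C9 forms. New in the product, `CN[C:1](=O)[C:9](=[O:4])[N:5](C)C`, is a carbon-carbon bond joining two carbonyl groups: C1 now bears C9 in place of N5, and C9 bears O4, N5 and C1, with C9-O4 drawn as a double bond and no formal charges left. At the saddle point three of the four labelled atoms form a ring, and the remaining one lies outside it.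

Geometries from B3LYP-D3(BJ)/def2-SVP; on them electronic energies in the gas phase, barriers from the separated molecules. At B3LYP/def2-SVP this step's barrier is 61.5 kcal/mol, at B3LYP-D3(BJ)/def2-SVP 57.8 kcal/mol: a move by -3.7 kcal/mol. Among the 68 steps of its class computed alike the median move is -3.4 kcal/mol; between -4.0 kcal/mol and -2.9 kcal/mol lie eight of ten: this step lies inside that span. For a next step of this class computed alike, add the class's median to its barrier at B3LYP/def2-SVP and allow 0.6 kcal/mol either way for the barrier at B3LYP-D3(BJ)/def2-SVP: eight of ten or more of the counted steps lay inside. If nothing is added, this step's barrier at B3LYP/def2-SVP is 3.7 kcal/mol off the one at B3LYP-D3(BJ)/def2-SVP; once the median is added the distance is 0.3 kcal/mol (the sum: 58.1 kcal/mol): within the allowance. This step is itself among the 68 steps counted.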